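`C[C:5](C)=[N+:1](C1CC1)[BH3-:8]>>C[CH:5](C)[N:1](C1CC1)[BH2:8]`

`CC(=O)OC[N+:1]([BH3-:8])=[C:5](C)C>>CC(=O)OC[N:1]([BH2:8])[CH:5](C)C`

One class holds both reactions shown: taken from left to right as drawn, either one is a hydride shift from boron to carbon in the Lewis adduct of a borane and an imine.

A single change separates the two reactions: N1 carries a cyclopropyl ring in the cyclopropyl member and an acetoxymethyl group in the acetoxymethyl member. On the left-hand side of each reaction stands one molecule, the adduct. In it, N1 is joined to B8 by a single bond and to C5 by a double bond, with a formal positive charge on N1 and a formal negative charge on B8. C5 bears two methyl groups, and B8 bears three hydrogens, one of them H8. On the right-hand side stands one neutral molecule, in which B8 bears two hydrogens and C5 bears the former H8 beside its two methyl groups. The right-hand side has the bond H8-C5, which the left-hand side lacks, and the bond B8-H8 is gone. C5-N1 drops to a single bond. The changed group sits on N1 on both sides of each reaction, so it stands on an atom whose bonds change and next to C5 and B8. The cyclopropyl ring is attached through one ring carbon, the acetoxymethyl group through its methylene carbon, which also bears the oxygen of the acetate.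

Right-hand side less left-hand side, taken between the reactant and the product, each at its lowest located minimum: that is either member's reaction energy; reactants and products keep the structures optimised at B3LYP-D3(BJ)/def2-SVP, at whichever level their energy is computed; neither the kind of energy nor the medium changes: each number is an electronic reaction energy in the gas phase; lower means further towards the negative; at 1.0 kcal/mol or less apart, two reaction energies are too close to call.

At M06-2X/def2-TZVP, -24.9 kcal/mol is computed as the reaction energy of the cyclopropyl member, -26.4 kcal/mol as that of the acetoxymethyl member: a difference of 1.5 kcal/mol, and the acetoxymethyl member lies lower.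

At ωB97M-V/def2-TZVP the reaction energy of the cyclopropyl member is -24.0 kcal/mol and that of the acetoxymethyl member -25.4 kcal/mol, so that the acetoxymethyl member lies 1.4 kcal/mol lower.

The difference, the acetoxymethyl member's reaction energy less the cyclopropyl member's, is what a formal exchange would cost or give: the acetoxymethyl member's reaction forwards together with the cyclopropyl member's backwards.

As the level changes, the cyclopropyl member's reaction energy shifts by +0.9 kcal/mol, the acetoxymethyl member's by +1.0 kcal/mol: the difference goes from -1.5 kcal/mol to -1.4 kcal/mol, a change of 0.1 kcal/mol.

Within the class (115 counted pairs from 80 reactions), one reaction energy shifts by 0.6 kcal/mol and a pair's difference by 0.2 kcal/mol (median sizes); in eight pairs out of ten the difference changes by 0.4 kcal/mol at most; ranking is possible at M06-2X/def2-TZVP for 82 pairs: at ωB97M-V/def2-TZVP the ranking comes out the same in 78, opposite in none, too close to call in 4; that count includes this pair.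

On a further pair from this class, take the difference as it stands at M06-2X/def2-TZVP and use that value at ωB97M-V/def2-TZVP: eight pairs out of ten stay within 0.4 kcal/mol; the lower member stays the lower in 78 of 82 pairs that can be ranked; single reaction energies are shifted at least twice as much, 0.6 kcal/mol against 0.2 kcal/mol in the median; what is measured is the change of level, not the error of either level.

Held against that rule, this pair's difference changes by 0.1 kcal/mol, within the rule's 0.4 kcal/mol; and the acetoxymethyl member keeps the lower reaction energy from M06-2X/def2-TZVP to ωB97M-V/def2-TZVP.

How often such an estimate holds was counted on some computed cases of the class; for further cases it may hold less often.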